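The forecaster could see the drawn structures, the bonds that change, the level and the medium; it could see no number of the calculation. The step as drawn is `N#Cc1cccc([C:3]#[N+:5][O-:4])c1.CO[C:7]#[CH:1]>>CO[c:7]1[o:4][n:5][c:3](-c2cccc(C#N)c2)[cH:1]1`. As drawn, from left to right, this step is a 1,3-dipolar cycloaddition of a nitrile oxide to an alkyne. Partner A is `N#Cc1cccc([C:3]#[N+:5][O-:4])c1`, which bears C3, O4 and N5, and partner B is `[CH:1]#[C:7]OC`, which bears C1 and C7. In partner A, C3 is triply bonded to N5, which carries the formal positive charge, and O4 carries the formal negative charge. C3 is attached to a benzene ring, and a cyano group stands meta to that attachment. In partner B, C7 bears a methoxy group and the terminal carbon C1 bears a hydrogen. The new bonds C3-C1 and O4-C7 close a five-membered ring of C3, N5, O4, C7 and C1. In the product, the aryl group stands on C3 and the methoxy group on C7.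

The forecaster reasoned that the substituents would set the polarity of the step. It reasoned that the methoxy oxygen would push electron density onto C1, making C1 the nucleophilic end of partner B. The forecaster thought that the cyano group would make partner A a better acceptor. It judged that C3 would be the electrophilic end of the dipole and that O4 would be its more nucleophilic end. The pairing of C1 with C3 should therefore be the favoured one. The forecaster expected C3-C1 to be clearly shorter at the transition state, and it expected O4-C7 to stay longer. The forecaster judged the partners to be well matched electronically. It expected the closure of the ring to release a great deal of energy. Both features should hold the barrier down. The forecaster concluded that the strong exothermicity and the long forming bonds would place the transition state early.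

The energies come next. Energies are given in electronic energy at ωB97M-V/def2-TZVP//B3LYP-D3(BJ)/def2-SVP in the gas phase, unless something else is named, and a barrier is counted from the separated molecules. For the whole step the calculation gives a reaction energy in electronic energy between the separate, relaxed molecules of the two sides at ωB97M-V/def2-TZVP//B3LYP-D3(BJ)/def2-SVP in the gas phase that comes to -96.6 kcal/mol. The climb to the saddle point comes out as a 7.5 kcal/mol barrier in electronic energy above the separated molecules at B3LYP-D3(BJ)/def2-SVP in the gas phase. A second figure for that climb is a 13.1 kcal/mol barrier in electronic energy above the separated molecules at ωB97M-V/def2-TZVP//B3LYP-D3(BJ)/def2-SVP in the gas phase. The blind forecast of 10.5 kcal/mol for the barrier in electronic energy above the separated molecules at ωB97M-V/def2-TZVP//B3LYP-D3(BJ)/def2-SVP in the gas phase lies 2.6 kcal/mol under the calculated value.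

Reshaping the partners for the saddle point has its price: the electronic distortion energy of partner B at B3LYP-D3(BJ)/def2-SVP in the gas phase, 5.4 kcal/mol, is smaller than that of partner A, 15.5 kcal/mol. Next comes an electronic interaction energy of -13.5 kcal/mol between the two distorted partners at the transition state at B3LYP-D3(BJ)/def2-SVP in the gas phase.

The geometry of the saddle point is the following question. In the calculation the path runs in one stage, and the saddle point has a single imaginary frequency of 395i cm-1. The optimised structure has a C3-C1 distance of 2.16 Å at the transition state. The forecast of 2.12 Å for C3-C1 is 0.04 Å shorter than the calculated value and counts as a hit. The second new bond appears as an O4-C7 distance of 2.76 Å. The forecast of 2.50 Å for O4-C7 is 0.26 Å shorter than the calculated value. For comparison, the finished ring has a C3-C1 distance of 1.43 Å at the product end of the path and an O4-C7 distance of 1.34 Å. Within the motion across the saddle point, of the stretching of the two forming bonds in the imaginary mode, C3-C1 makes up 78%.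

Bond orders give the electronic side of the same structure. Charges are IAO charges and bond orders are Wiberg bond orders in the IAO basis, at B3LYP-D3(BJ)/def2-SVP. The saddle point carries C3-C1 with a bond order of 0.28 at the transition state and O4-C7 with a bond order of 0.12. It also carries N5-O4 with a bond order of 1.41, C3-N5 with a bond order of 2.07 and C1-C7 with a bond order of 2.46. C3-C1 has covered 23% of the way to its product bond order, and O4-C7 has covered 10% of the way to its product bond order. The two forming bonds have made 17% of their change in bond order on average. The same structure has a synchronicity of 0.62 at the transition state. Along the path O4-C7 lags behind C3-C1. The blind forecast that the transition state would be early holds: this is an early transition state.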